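Two bonds have to break in `CC(C)[C:5]1=[CH:9][C@@H:2](C)[S:1](=O)(=O)[CH2:6]1>>CC(C)[C:5](/[CH:9]=[CH:2]\C)=[CH2:6].O=[S:1]=O`: C2-S1 and C6-S1. The step drawn here, read from left to right, is a cheletropic loss of sulfur dioxide from a 3-sulfolene to a diene. No pair of atoms that is unbonded in the reactant is bonded on the product side. The reactant is a five-membered ring of four carbons and one sulfur. S1 carries two doubly bonded oxygens and is joined to C2 and C6. C2 bears a methyl group and one hydrogen and is a stereocentre as drawn, and C6 is a methylene carbon. The ring's double bond joins C9 and C5; C9 bears one hydrogen and C5 an isopropyl group. Two molecules stand on the product side. One is sulfur dioxide, made up of S1 and its two oxygens. The other is an open-chain diene whose five-carbon chain runs from C6 through C5, C9 and C2 to the methyl carbon, with the isopropyl group on C5. In this diene C2-C9 rises to a double bond and C5-C6 rises to a double bond, while C9-C5 drops to a single bond. The stereocentre at C2 is gone, and C5 and the methyl group on C2 stand cis across C2-C9. A reaction energy is the difference between the separate, relaxed molecules of the two sides; the geometries come from B3LYP-D3(BJ)/def2-SVP and stay the same at both levels; the energies are electronic, in the gas phase. From B3LYP-D3(BJ)/def2-SVP to ωB97M-V/def2-TZVP this step's reaction energy goes from 13.6 kcal/mol to 21.9 kcal/mol, a shift of +8.3 kcal/mol. Within the class, over 493 counted steps, the shift has a median of +8.8 kcal/mol, eight of ten from +7.6 kcal/mol to +10.1 kcal/mol; this step, one of those counted, lies inside that span. Given a further step of the class, the class's rule gives that step's reaction energy at ωB97M-V/def2-TZVP as the one at B3LYP-D3(BJ)/def2-SVP plus 8.8 kcal/mol, give or take 1.3 kcal/mol (how far that span reaches from its median); such a margin covers the move from one level to the other and says nothing of the error left at the second. Worked on this step, 13.6 kcal/mol plus 8.8 kcal/mol makes 22.4 kcal/mol, where ωB97M-V/def2-TZVP gives 21.9 kcal/mol; the two values lie 0.5 kcal/mol apart, inside the margin.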